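`C/[CH:1]=[CH:7]\[CH2:6][O:2]/[CH:8]=[CH:5]/c1ccc(Br)cc1`

Notes to self: read the groups off the drawing. C1 carries a methyl group and is double-bonded to C7. C7 is bonded to the methylene carbon C6, and C6 sits on the ether oxygen O2. On the other side of O2 stands C8, double-bonded to C5, and C5 carries the bromophenyl group. The two carbons that must join each bear a substituent: methyl on C1, bromophenyl on C5.

The reaction as drawn: `C/[CH:1]=[CH:7]\[CH2:6][O:2]/[CH:8]=[CH:5]/c1ccc(Br)cc1>>C[C@H:1]([CH:7]=[CH2:6])[C@H:5](c1ccc(Br)cc1)[CH:8]=[O:2]`.

As drawn, from left to right, this step is a Claisen-type [3,3]-sigmatropic rearrangement of an allyl vinyl or allyl aryl ether, sulfide or amine.

C5-C1 forms and O2-C6 breaks. C8-O2 rises to a double bond, and C6-C7 rises to a double bond as well. C5-C8 drops to a single bond, and so does C7-C1. C8 ends up as the aldehyde carbon, and C7 and C6 end up as a vinyl group on C1. The reacting atoms C1, C7, C6, O2, C8 and C5 form a ring of six atoms at the transition state, and its shape is a boat.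

The forecaster reasoned that the bromophenyl group on C5 would ease the barrier somewhat, and that the boat would cost extra. The forecaster expected the barrier to sit above that of a chair. It argued that the aryl group on C5 and the methyl group on C1 would give a more dissociative path. It expected O2-C6 to run ahead of C5-C1. The forecaster expected a step that gains a carbonyl to release energy, and it judged that the transition state should be central. It pictured a single transition state joining reactant and product directly, so the path should run in one stage.

Now the path itself, starting from the reactant end. Unless something else is named, barriers are counted from the minimum at the reactant end of the path and given in electronic energy, in the gas phase, at B3LYP-D3(BJ)/def2-SVP. Bond orders are Wiberg bond orders in the IAO basis.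

Watch C5-C1 and O2-C6: at 25% of the stretch of the path in which the bonds change, the electronic energy at B3LYP-D3(BJ)/def2-SVP in the gas phase is 27.6 kcal/mol above the minimum at the reactant end of the path, with C5-C1 at 2.65 Å (bond order 0.11), O2-C6 at 1.88 Å (0.53).

Where does the transition state lie? The transition state comes at 38% of the stretch of the path in which the bonds change. The blind forecast that the transition state would be central holds: the two forming and breaking bonds have made 44% of their change in bond order at the transition state, on average: by that measure (under 40% early, over 60% late) it is central; where it lies on the way, in per cent of the stretch, is another measure.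

How high is the climb? The calculation puts it at a barrier of 36.1 kcal/mol in electronic energy above the minimum at the reactant end of the path at ωB97M-V/def2-TZVP//B3LYP-D3(BJ)/def2-SVP in the gas phase. The path's own energies give a barrier of 29.4 kcal/mol in electronic energy above the minimum at the reactant end of the path at B3LYP-D3(BJ)/def2-SVP in the gas phase. The blind forecast of 32.0 kcal/mol for the barrier in electronic energy above the minimum at the reactant end of the path at B3LYP-D3(BJ)/def2-SVP in the gas phase came out 2.6 kcal/mol too high.

Do C5-C1 and O2-C6 change together or one after the other? The blind forecast that O2-C6 would change before C5-C1 along the path holds: along the path C5-C1 lags behind O2-C6. O2-C6 has made half of its change by 29% of the stretch of the path in which the bonds change, and C5-C1 has made half of its change by 62% of that stretch. The blind forecast that the path would run in one stage holds: along the path the bonds change in one stage.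

Now C5-C1 and O2-C6 again: at 49% of the stretch of the path in which the bonds change, the electronic energy at B3LYP-D3(BJ)/def2-SVP in the gas phase is 28.5 kcal/mol above the minimum at the reactant end of the path, with C5-C1 at 2.42 Å (bond order 0.32), O2-C6 at 2.18 Å (0.21). The path goes on beyond the point at 49% of that stretch: the energy there is still 37.8 kcal/mol above the minimum at the product end of the path. Overall the calculation gives a reaction energy that comes to -9.3 kcal/mol in electronic energy between the minima at the two ends of the path at B3LYP-D3(BJ)/def2-SVP in the gas phase.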